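`[CH2:9]=[CH:8][CH:5]=[CH2:7].CC(C)[CH:6]=[O:3]`

The one position that varies in this series is the group on C7, an end carbon of the diene, and five groups are tried there: hydrogen, cyano, chloro, fluoro and bromo. The other reactant, the aldehyde `CC(C)C=O`, is the same throughout. The hydrogen member starts from the diene `C=CC=C`, and its reaction runs `[CH2:9]=[CH:8][CH:5]=[CH2:7].CC(C)[CH:6]=[O:3]>>CC(C)[C@H:6]1[CH2:9][CH:8]=[CH:5][CH2:7][O:3]1`. Two bonds form in every member: C9-C6 forms between one end of the diene and the carbonyl carbon, and C7-O3 forms between the other end of the diene and the carbonyl oxygen. C8-C5, the central bond of the diene, rises to a double bond. C9-C8 drops to a single bond, C5-C7 drops to a single bond, and C6-O3 drops to a single bond. At the transition state the reacting atoms form a ring of six atoms. The product `CC(C)[C@H:6]1[CH2:9][CH:8]=[CH:5][CH2:7][O:3]1` is a ring of six atoms, five of them carbon and one oxygen, with the isopropyl group on C6.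

What differs from member to member sits directly on a reacting atom. In the hydrogen member C7 is a methylene end, just as C9 is. The cyano member starts from `[CH2:9]=[CH:8]/[CH:5]=[CH:7]/C#N`, the fluoro member from `[CH2:9]=[CH:8]/[CH:5]=[CH:7]/F`, the chloro member from `[CH2:9]=[CH:8]/[CH:5]=[CH:7]/Cl` and the bromo member from `[CH2:9]=[CH:8]/[CH:5]=[CH:7]/Br`. In these four, C7 bears one hydrogen and the varied group, while C9 stays a methylene end. In the product of the fluoro member, `CC(C)[C@@H:6]1[CH2:9][CH:8]=[CH:5][C@H:7](F)[O:3]1`, C7 carries O3, C5, the fluoro group and one hydrogen. The atom bound to C7 sorts the members into three sets as drawn: hydrogen alone; the fluoro, chloro and bromo members, where a halogen atom is bound to C7; and the cyano member, where a carbon triply bonded to nitrogen is bound to C7. The carbon that bears the varied group is also the carbon that takes up the new bond to oxygen, so the new carbon-carbon bond forms at the other end of the diene.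

Three questions are open. How high is the barrier for each group? Which other quantity changes from member to member along with it? And what does each of the two new bonds look like at the transition state?

The barriers come before the rest, and they need a common footing: unless something else is named, an energy here is an electronic energy at ωB97M-V/def2-TZVP on geometries from B3LYP-D3(BJ)/def2-SVP in the gas phase, and a barrier is counted from the separated molecules. The lowest barrier in electronic energy above the separated molecules at ωB97M-V/def2-TZVP//B3LYP-D3(BJ)/def2-SVP in the gas phase in the series is 22.9 kcal/mol, for the fluoro member. The highest barrier in electronic energy above the separated molecules at ωB97M-V/def2-TZVP//B3LYP-D3(BJ)/def2-SVP in the gas phase in the series is 28.7 kcal/mol, for the cyano member. The series covers a range of 5.8 kcal/mol between the lowest and the highest value of the barrier in electronic energy above the separated molecules at ωB97M-V/def2-TZVP//B3LYP-D3(BJ)/def2-SVP in the gas phase in the series. The diene with two methylene ends comes out with a barrier of 26.6 kcal/mol in electronic energy above the separated molecules at ωB97M-V/def2-TZVP//B3LYP-D3(BJ)/def2-SVP in the gas phase for the hydrogen member. Of the remaining members, one carries a barrier of 25.4 kcal/mol in electronic energy above the separated molecules at ωB97M-V/def2-TZVP//B3LYP-D3(BJ)/def2-SVP in the gas phase for the chloro member. The other carries a barrier of 25.8 kcal/mol in electronic energy above the separated molecules at ωB97M-V/def2-TZVP//B3LYP-D3(BJ)/def2-SVP in the gas phase for the bromo member.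

The first quantity to set beside these numbers is the energy of the whole reaction. In rising order of the reaction energy in electronic energy between the separate, relaxed molecules of the two sides at ωB97M-V/def2-TZVP//B3LYP-D3(BJ)/def2-SVP in the gas phase: the fluoro member, -33.9 kcal/mol; the bromo member, -29.3 kcal/mol, and the chloro member, -28.7 kcal/mol, about the same; the hydrogen member, -26.7 kcal/mol; the cyano member, -21.8 kcal/mol. Does the reaction energy go along with the barrier here?
Among the five members, in every pair that differs in both, the lower barrier in electronic energy above the separated molecules at ωB97M-V/def2-TZVP//B3LYP-D3(BJ)/def2-SVP in the gas phase goes with the lower reaction energy between the separate, relaxed molecules of the two sides.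
How far have the two new bonds come at the transition state? As a convention for what comes now, the charges are IAO charges and the bond orders are of Wiberg's kind, in the IAO basis, at B3LYP-D3(BJ)/def2-SVP.

Lengths at the saddle point give one measure, beginning with the new carbon-carbon bond. In rising order of the length of C9-C6 at the transition state: the cyano member, 1.96 Å, and the bromo member, 1.99 Å, and the chloro member, 1.99 Å, about the same; the fluoro member, 2.06 Å, and the hydrogen member, 2.06 Å, about the same. Does the C9-C6 distance go along with the barrier?
Among the five members, in four of the five pairs that differ in both, the lower barrier in electronic energy above the separated molecules at ωB97M-V/def2-TZVP//B3LYP-D3(BJ)/def2-SVP in the gas phase goes with the longer C9-C6 distance at the transition state, in the other one with the shorter; in three further pairs the barrier differs though that distance does not.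
The other new bond, C7-O3, closes the ring at the carbon that bears the varied group. For this bond, in rising order of the length of C7-O3 at the transition state: the hydrogen member, 2.01 Å, and the fluoro member, 2.02 Å, about the same; the bromo member, 2.06 Å, and the chloro member, 2.06 Å, and the cyano member, 2.06 Å, about the same. Which of the two new bonds has come further in the chloro and bromo members? At the transition state of the chloro member, C9-C6 is further along than C7-O3, and at the transition state of the bromo member, C7-O3 is less advanced than C9-C6.

Where on the path between the reactants and the product does each transition state stand? The transition state of the fluoro member is early. The transition state of the hydrogen member is central, and the transition state of the cyano member is central. The transition state of the chloro member is central, and the transition state of the bromo member is central.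

Charge is the remaining quantity, and the reacting atoms away from the varied group come up for it as well. The fluoro member has a charge of -0.30 e on C9 at the transition state of the fluoro member, a charge of 0.18 e on C6 and a charge of -0.47 e on O3. The cyano member has a charge of -0.28 e on C9 at the transition state of the cyano member, a charge of 0.17 e on C6 and a charge of -0.45 e on O3.

The varied group sits directly on C7. The next question concerns the charge on that atom. The optimised structures carry a charge of -0.13 e on C7 at the transition state of the hydrogen member, a charge of -0.05 e on C7 at the transition state of the cyano member and a charge of -0.07 e on C7 at the transition state of the bromo member. The two remaining members have a charge of -0.02 e on C7 at the transition state of the chloro member and a charge of 0.29 e on C7 at the transition state of the fluoro member. Does the charge on C7 go along with the barrier?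
Among the five members, in six of the seven pairs that differ in both, the lower barrier in electronic energy above the separated molecules at ωB97M-V/def2-TZVP//B3LYP-D3(BJ)/def2-SVP in the gas phase goes with the more positive charge on C7 at the transition state, in the other one with the more negative; in one further pair the barrier differs though that charge does not.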